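`[BH3-:3][NH3+:7].C/[N:5]=[CH:2]/C1CCC1`

In both reactions `[BH3-:3][NH3+:7]` meets a carbon-nitrogen double bond with a methyl group on N5 and a hydrogen on C2. In the same step H7 leaves N7 and forms a new bond to N5, H3 leaves B3 and forms a new bond to C2, and C2-N5 drops to a single bond. The boron side ends as `BN` in both.

What is changed? Only the group on C2: a cyclobutyl ring in `C/[N:5]=[CH:2]/C1CCC1`, a methyl group in `C/[CH:2]=[N:5]/C`. C2 gains a bond in this step, H3-C2. The varied group therefore sits directly on a reacting atom.

Does this change on C2 alter the barrier, and by how much? Throughout, the level is ωB97M-V/def2-TZVP//B3LYP-D3(BJ)/def2-SVP in the gas phase and the energies are given in electronic energy, unless something else is named; a barrier is counted from the separated molecules. In the calculation, going from the methyl member to the cyclobutyl member lowers the barrier in electronic energy above the separated molecules at ωB97M-V/def2-TZVP//B3LYP-D3(BJ)/def2-SVP in the gas phase by 1.3 kcal/mol, from 12.7 kcal/mol to 11.4 kcal/mol.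

Where on the path does each transition state stand? For the terms used from here on, by bond order is meant the Wiberg bond order in the IAO basis, by charge the IAO charge, at B3LYP-D3(BJ)/def2-SVP. In the computed structures, the transition state is early in both members.

How do the two bonds of H3 stand? The group sits on C2, where H3-C2 forms, while B3-H3 breaks at the other end of the same hydrogen's path. B3-H3 and H3-C2 are about equally far along at the transition state of the cyclobutyl member, and at the transition state of the methyl member, B3-H3 and H3-C2 are about equally far along.

What about the other hydrogen? H7 travels between N7 and N5, and N5 is the neighbour of C2. For this transfer, at the transition state of the cyclobutyl member, H7-N7 and H7-N5 are about equally far along, and at the transition state of the methyl member, H7-N7 and H7-N5 are about equally far along.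

How do the two members compare in their distances and in the charges on the reacting atoms? In the optimised structures, the two members are about the same in the H7-N5 distance, the H3-C2 distance, the H7-N7 distance, the B3-H3 distance, the charge on H7, the charge on N7, the charge on B3, the charge on H3, the charge on C2 and the charge on N5, all at the transition state.

Where does the step end? The cyclobutyl member arrives at `CNCC1CCC1` and the methyl member at `CCNC`, each beside `BN`. By the calculation, the reaction energy in electronic energy between the separate, relaxed molecules of the two sides at ωB97M-V/def2-TZVP//B3LYP-D3(BJ)/def2-SVP in the gas phase for the methyl member, -26.8 kcal/mol, and that for the cyclobutyl member, -27.3 kcal/mol, are about the same.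

Finally, how do the two barriers stand at the level of the geometries? As computed, the barrier in electronic energy above the separated molecules at B3LYP-D3(BJ)/def2-SVP in the gas phase for the methyl member, 5.2 kcal/mol, and that for the cyclobutyl member, 4.6 kcal/mol, are about the same.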